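`CO[C:6](=[CH2:2])/[CH:7]=[CH:8]/CCC/[CH:3]=[CH:1]/F`

We start with what sits on and next to the reacting carbons. C6 carries a methoxy group and is double bonded to the methylene end C2. C6 is also joined to C7, and C7 is double bonded to C8. Further along, C1 carries a fluorine and is double bonded to C3. A chain of three methylene carbons links C8 to C3.

Here is the step as drawn: `CO[C:6](=[CH2:2])/[CH:7]=[CH:8]/CCC/[CH:3]=[CH:1]/F>>CO[C:6]1=[CH:7][C@@H:8]2CCC[C@H:3]2[C@H:1](F)[CH2:2]1`. The step drawn here, read from left to right, is an intramolecular Diels-Alder reaction.

Reading the two sides against each other, we see two bonds form, C2-C1 and C8-C3. C6-C7 rises to a double bond, while C2-C6, C7-C8 and C1-C3 each drop to a single bond. The drawn product carries a six-membered ring fused to a five-membered ring.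

What would someone expect from these structures alone? The forecaster judged that fluorine on C1 would leave the alkene only weakly polarized. It reasoned that the tether would then decide the sequence. It argued that the three-carbon link would force C8 and C3 close, so that C8-C3 should change before C2-C1. Neither end should carry a group able to stabilize a zwitterion or a diradical, so the forecaster concluded that the path would run as a single passage. The forecaster expected the transition state to lie midway along the path. The forecaster thought the methoxy group would help the barrier only a little, because the alkene would not be electron-poor.

Now we turn to the calculation and walk along its path. Here the level is B3LYP-D3(BJ)/def2-SVP in the gas phase, energies are told in electronic energy and a barrier is measured from the minimum at the reactant end of the path, save where something else is named. Bond orders are Wiberg bond orders in the IAO basis and charges are IAO charges.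

We keep our eyes on C2-C1 and C8-C3: at 27% of the stretch of the path in which the bonds change, the electronic energy at B3LYP-D3(BJ)/def2-SVP in the gas phase is 20.2 kcal/mol above the minimum at the reactant end of the path, with C2-C1 at 2.40 Å (bond order 0.17), C8-C3 at 2.39 Å (0.15).

Where does the transition state lie? The transition state lies at 45% of the stretch of the path in which the bonds change. The blind forecast that the transition state would be central does not hold: at the transition state the two forming bonds stand, on average, at 36% of their change in bond order; under 40% counts as early and over 60% as late, so it is early; the per cent of the stretch measures something else, the place on the way.

Do C2-C1 and C8-C3 change together or one after the other? C2-C1 and C8-C3 are about equally far along at the transition state. Taking each bond in turn, C2-C1 is half changed at 52% of the stretch of the path in which the bonds change, and C8-C3 is half changed at 55% of that stretch. Concerning the sequence, the blind forecast that C8-C3 would change before C2-C1 along the path stays open: the calculation does not settle it. As for the shape of the path, the forecast that the path would run in one stage holds: the path has a single stage.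

How high is the pass? With the energy taken from the triple-zeta single points, the climb comes out as a barrier of 29.6 kcal/mol above the minimum at the reactant end of the path, in electronic energy at ωB97M-V/def2-TZVP//B3LYP-D3(BJ)/def2-SVP in the gas phase. Beside it we write a barrier of 24.1 kcal/mol above the minimum at the reactant end of the path, in electronic energy at B3LYP-D3(BJ)/def2-SVP in the gas phase. The blind forecast of 27.0 kcal/mol for the barrier in electronic energy above the minimum at the reactant end of the path at B3LYP-D3(BJ)/def2-SVP in the gas phase proved 2.9 kcal/mol too high.

Back on the path, we read C2-C1 and C8-C3 once more: at 75% of the stretch of the path in which the bonds change, the electronic energy at B3LYP-D3(BJ)/def2-SVP in the gas phase is 7.2 kcal/mol above the minimum at the reactant end of the path, with C2-C1 at 1.85 Å (bond order 0.81), C8-C3 at 1.94 Å (0.75).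

The point at 75% of that stretch is not the path's end: its energy stands 41.8 kcal/mol above the minimum at the product end of the path. The calculation gives a reaction energy of -34.6 kcal/mol between the minima at the two ends of the path, in electronic energy at B3LYP-D3(BJ)/def2-SVP in the gas phase.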